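`C1CC1[N+:9](=[CH2:3])[O-:2].CO[C:6](C)=[CH2:8]>>CO[C@:6]1(C)[CH2:3][N:9](C2CC2)[O:2][CH2:8]1`

`C1CC1[N+:9](=[CH2:3])[O-:2].C[C:6](C(F)(F)F)=[CH2:8]>>C[C@:6]1(C(F)(F)F)[CH2:3][N:9](C2CC2)[O:2][CH2:8]1`

As drawn, from left to right, either reaction is a 1,3-dipolar cycloaddition of a nitrone to an alkene.

The single change between the two drawings sits on C6 of the alkene: the methoxy member has a methoxy group there, and the trifluoromethyl member has a trifluoromethyl group. C6 is an atom that gains a bond in the reaction, so the changed group stands directly on a reacting carbon. Everything else is shared. Both alkenes also carry a methyl group on C6, and their other end, C8, is a bare methylene. The partner in both members is the same nitrone: a methylene carbon, C3, double-bonded to a positively charged nitrogen, N9, which holds a negatively charged oxygen, O2, and a cyclopropyl group. In each reaction two bonds form: C3-C6 closes between the nitrone carbon and the substituted alkene carbon, and O2-C8 closes between the nitrone oxygen and the methylene end. C3-N9 drops to a single bond, and C6-C8 drops to a single bond. Each product is a neutral five-membered ring running C3, N9, O2, C8, C6, with nitrogen and oxygen bonded to each other. The cyclopropyl group stays on N9, and C6 becomes a ring carbon holding the methyl group and the changed group.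

The geometries come from B3LYP-D3(BJ)/def2-SVP for both levels; a barrier means, for both members, the height above the separated molecules; the numbers compared are electronic energies in the gas phase; which barrier is the lower is said only for gaps over 1.0 kcal/mol. The methoxy member's barrier stands at 17.9 kcal/mol and the trifluoromethyl member's at 6.5 kcal/mol at B3LYP-D3(BJ)/def2-SVP; the gap is 11.4 kcal/mol, and the lower barrier is the trifluoromethyl member's. At ωB97M-V/def2-TZVP one finds a barrier of 23.1 kcal/mol for the methoxy member and of 11.8 kcal/mol for the trifluoromethyl member; the gap is 11.3 kcal/mol, and the lower barrier is the trifluoromethyl member's. The barriers move by +5.2 kcal/mol for the methoxy member and by +5.3 kcal/mol for the trifluoromethyl member between B3LYP-D3(BJ)/def2-SVP and ωB97M-V/def2-TZVP; the trifluoromethyl member's barrier less the methoxy member's makes a gap of -11.4 kcal/mol before the change and of -11.3 kcal/mol after, a move of 0.1 kcal/mol. Taking the counted pairs of the class together, 428 pairs of 543 reactions, a gap moves by 0.6 kcal/mol in the median where a barrier moves by 5.4 kcal/mol (sizes alone), and by 1.1 kcal/mol or less in eight pairs of ten; of the 318 pairs whose gap is called at B3LYP-D3(BJ)/def2-SVP, the order at ωB97M-V/def2-TZVP is the same in 277, the reverse in 1 and too close to call in 40; this pair is one of those counted. As for a further pair of this class, what the gap is at B3LYP-D3(BJ)/def2-SVP serves as the estimate at ωB97M-V/def2-TZVP, and eight of ten stay within 1.1 kcal/mol of that; against a gap's 0.6 kcal/mol, a barrier's own median move is 5.4 kcal/mol: twice as much or more; these numbers leave aside how near either level comes to the truth. This pair's gap moves by 0.1 kcal/mol, within the allowance of 1.1 kcal/mol; the trifluoromethyl member has the lower barrier at B3LYP-D3(BJ)/def2-SVP and at ωB97M-V/def2-TZVP alike: the order holds.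

How often such an estimate holds was counted on some computed cases of the class; for further cases it may hold less often.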